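Look at what sits on the reacting atoms in `CC[C:2](=O)[O:4]/[C:3](C)=[CH:8]\[C:7](C(F)(F)F)=[O:5]>>CC[C:2](=O)[O:5]/[C:7](C(F)(F)F)=[CH:8]\[C:3](C)=[O:4]`. On the left, C2 is the carbonyl carbon of a propanoyl group and is bonded to O4. O4 sits on C3, and C3 also carries a methyl group and is double-bonded to C8. C8 holds one hydrogen and is joined to C7. C7 carries a trifluoromethyl group and is double-bonded to O5, which makes it a ketone carbon. On the right, the propanoyl group sits on O5, C7 is the enol carbon, and C3 is the ketone carbon with its methyl group.

The step drawn here, read from left to right, is a 1,5-shift of an acyl group between the two oxygens of an enol ester of a 1,3-dicarbonyl compound. O5-C2 forms and O4-C2 breaks. In the drawing, C3-O4 rises to a double bond and O5-C7 drops to a single bond. C7-C8 rises to a double bond and C8-C3 drops to a single bond. The chain C3, C8, C7 stays joined from start to finish.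

The saddle point and the minima on both sides were optimised at B3LYP-D3(BJ)/def2-SVP in the gas phase, and every other level here is a single-point energy on those structures. The drawing settles where the propanoyl group ends up. It leaves the cost open. What does it take to carry that group from O4 over to O5? And how far does that number differ from level to level? For what comes, barriers are counted from the reactant at its lowest located minimum; unless something else is named they are given in electronic energy, in the gas phase, at B3LYP-D3(BJ)/def2-SVP.

Start with the one level here on another basis set: set against B3LYP-D3(BJ)/def2-SVP, M06-2X/6-311+G(d,p)//B3LYP-D3(BJ)/def2-SVP raises the barrier, counted from the reactant at its lowest located minimum, by 4.1 kcal/mol, both in electronic energy in the gas phase. Back on the basis set of the geometry, set against B3LYP-D3(BJ)/def2-SVP, PBE0-D3(BJ)/def2-SVP//B3LYP-D3(BJ)/def2-SVP moves the barrier, counted from the reactant at its lowest located minimum, by 0.6 kcal/mol, which counts as about the same, both in electronic energy in the gas phase. The remaining level stands on that basis set too: set against B3LYP-D3(BJ)/def2-SVP, ωB97X-D/def2-SVP//B3LYP-D3(BJ)/def2-SVP raises the barrier, counted from the reactant at its lowest located minimum, by 3.2 kcal/mol, both in electronic energy in the gas phase.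

Now the barriers themselves. In the calculation, the barrier in electronic energy above the reactant at its lowest located minimum in the gas phase, always with the saddle point and the minima on both sides as optimised at B3LYP-D3(BJ)/def2-SVP, comes to 13.4 kcal/mol at B3LYP-D3(BJ)/def2-SVP, 17.5 kcal/mol at M06-2X/6-311+G(d,p), 13.9 kcal/mol at PBE0-D3(BJ)/def2-SVP and 16.5 kcal/mol at ωB97X-D/def2-SVP.

Both ends of the step are enol esters with one ketone carbonyl, and they differ in which carbon carries the ketone oxygen and which group sits on that carbon. How much energy separates the two sides? The calculation shows a 0.2 kcal/mol reaction energy in electronic energy between the separate, relaxed molecules of the two sides at B3LYP-D3(BJ)/def2-SVP in the gas phase. Next comes a -0.1 kcal/mol reaction energy in electronic energy between the separate, relaxed molecules of the two sides at M06-2X/6-311+G(d,p)//B3LYP-D3(BJ)/def2-SVP in the gas phase. Then stands a 0.2 kcal/mol reaction energy in electronic energy between the separate, relaxed molecules of the two sides at PBE0-D3(BJ)/def2-SVP//B3LYP-D3(BJ)/def2-SVP in the gas phase. The remaining figure is a 0.0 kcal/mol reaction energy in electronic energy between the separate, relaxed molecules of the two sides at ωB97X-D/def2-SVP//B3LYP-D3(BJ)/def2-SVP in the gas phase.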